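`C[Si](C)(C)[C@:10]12[CH:9]=[CH:6][C@H:2]([O:4][C:7]1=O)[C:5](C(F)F)=[CH:1]2>>C[Si](C)(C)[c:10]1[cH:9][cH:6][cH:2][c:5](C(F)F)[cH:1]1.O=[C:7]=[O:4]`

`O=[C:7]1[O:4][C@H:2]2[CH:6]=[CH:9][C@:10]1(C(F)(F)F)[CH:1]=[C:5]2C(F)F>>O=[C:7]=[O:4].FC(F)[c:5]1[cH:2][cH:6][cH:9][c:10](C(F)(F)F)[cH:1]1`

The pair shown is made of two reactions of a single class: from left to right as drawn, a retro-Diels-Alder loss of carbon dioxide from the bicyclic adduct of a 2-pyrone and an alkyne each time.

The trimethylsilyl member carries a trimethylsilyl group on C10, the trifluoromethyl member a trifluoromethyl group there; that is the single change between the two. The left-hand side of each reaction is one bicyclic lactone, in which C10 and C2 are the bridgeheads. Three bridges link them: the alkene unit of C9 and C6, the alkene unit of C1 and C5, and the ester unit of C7 and O4. The right-hand side holds two separate molecules, carbon dioxide and a benzene ring bearing the varied group. Carbon dioxide is built from C7, O4 and the carbonyl oxygen of the lactone. The ring is built from C10, C9, C6, C2, C5 and C1. Two bonds break in both members, C10-C7 and C2-O4, and O4-C7 rises to a double bond. C10-C9, C10-C1, C6-C2 and C2-C5, drawn single on the left-hand side, gain double-bond character as bonds of the benzene ring. C9-C6 and C1-C5, drawn double on the left-hand side, become bonds of that ring too. On the left-hand side the varied group sits directly on C10, an atom whose bond to C7 breaks, and three bonds from C2. On the right-hand side it sits on the ring atom C10, with C7 gone.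

In the solvent model no structure is relaxed again: reactants and products stand as optimised in the gas phase; one definition serves both members: right-hand side less left-hand side, taken between the separate, relaxed molecules of the two sides; the four reaction energies are electronic energies, computed at B3LYP-D3(BJ)/def2-SVP; reaction energies are ranked with their signs, the more negative being the lower, and not ranked at 1.0 kcal/mol or less apart. The trimethylsilyl member's reaction energy in the gas phase amounts to -46.8 kcal/mol, the trifluoromethyl member's to -49.5 kcal/mol: the trifluoromethyl member is lower in reaction energy by 2.7 kcal/mol. Taken in a conductor-like polarizable continuum model of toluene, the reaction energy is -45.5 kcal/mol in the trimethylsilyl member's case and -47.9 kcal/mol in the trifluoromethyl member's; the trifluoromethyl member's reaction energy is the lower of the two, by 2.4 kcal/mol. Subtracting the trimethylsilyl member's reaction energy from the trifluoromethyl member's gives the energy of a formal exchange: the trifluoromethyl member's reaction forwards, the trimethylsilyl member's backwards. On going from the gas phase to the conductor-like model of toluene the reaction energy of the trimethylsilyl member shifts by +1.3 kcal/mol, the one of the trifluoromethyl member by +1.6 kcal/mol: the difference goes from -2.7 kcal/mol to -2.4 kcal/mol, a change of 0.3 kcal/mol. In this class, where 326 pairs of 245 reactions are counted, 0.1 kcal/mol is the median size of a difference's change, 1.6 kcal/mol that of a reaction energy's shift; in eight pairs out of ten the change is 0.3 kcal/mol or less; a lower member is named in the gas phase in 247 pairs; in the conductor-like model of toluene that member stays lower in 239, gives way in none, and the call is too close in 8; this pair was itself counted. Looking ahead to the next pair of this class, no correction is applied: the difference in the gas phase is taken over in the conductor-like model of toluene, and eight times out of ten that misses by 0.3 kcal/mol or less; in 239 of the 247 ranked pairs the lower member stays the same; the 0.1 kcal/mol of a difference compares with 1.6 kcal/mol for a reaction energy on its own: at least double; the 0.3 kcal/mol reflects how the differences scatter, not how accurate the continuum model is. For this pair the rule is off by 0.3 kcal/mol, a miss within the 0.3 kcal/mol that covers eight pairs in ten; the trifluoromethyl member stays the lower member, in the gas phase and in the conductor-like model of toluene.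

How often such an estimate holds was counted on some computed cases of the class; for further cases it may hold less often.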